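`COC(OC)/[C:1](=[CH:9]/[N-:2][N+:4]#[C:6]C)[CH3:3]`

The bond to be made, H3-C6, and the bond to be broken, H3-C3, stand in the drawn reaction `COC(OC)/[C:1](=[CH:9]/[N-:2][N+:4]#[C:6]C)[CH3:3]>>COC(OC)[C:1](/[CH:9]=[N:2]\[N:4]=[CH:6]\C)=[CH2:3]`. The step drawn here, read from left to right, is a [1,6] shift of hydrogen from a methyl group, cis to the dipole on the far carbon of the vinyl group, to the nitrile carbon of an N-vinyl nitrile imine, giving an azine. This shift is one of two rival steps of this nitrile imine, and this calculation does not show it to beat the other, ring closure to a 4H-pyrazole. The reactant is a nitrile imine in which N4 bears the formal positive charge and N2 the formal negative charge. N4 is triply bonded to C6, and C6 carries a methyl group. N2 is bonded to C9, a carbon with one hydrogen, and C9 is double-bonded to C1. C1 carries two further carbon substituents: the dimethoxymethyl group and the methyl carbon C3, which bears H3 and two other hydrogens. In the step, H3 passes from C3 to C6. C6 then bears the former H3 and its methyl group, and N4-C6 drops to a double bond. C3-C1 rises to a double bond, which leaves C3 as a methylene end. C1-C9 drops to a single bond. C9-N2 rises to a double bond. The product, an azine, carries no formal charge on N2 or N4. Every structure stays as optimised in the gas phase; a solvent model changes the energy alone; every barrier here is an electronic energy at B3LYP-D3(BJ)/def2-SVP; every barrier is taken from the reactant at its lowest located minimum. From the gas phase to a conductor-like polarizable continuum model of toluene this step's barrier goes from 24.3 kcal/mol to 24.5 kcal/mol; the shift with the change of medium is +0.2 kcal/mol. In the class as counted, 99 steps, the shift of the barrier has -0.3 kcal/mol as its median and -0.5 kcal/mol to -0.1 kcal/mol as the span of eight in ten; this step belongs to those counted and lies above that span. Should a further step of the class come up, take 0.3 kcal/mol off the value in the gas phase, and the result estimates that step's barrier in the conductor-like model of toluene, the margin being 0.2 kcal/mol, the span's greatest distance from the median; the margin is on the shift alone, not on how true the continuum model is; at 0.2 kcal/mol the margin is over half of the median's 0.3 kcal/mol: the rule says which way the barrier shifts rather than how far. With this step's own numbers the rule reads 24.3 kcal/mol less 0.3 kcal/mol, or 24.0 kcal/mol; in the conductor-like model of toluene the calculation finds 24.5 kcal/mol, so that 0.5 kcal/mol lies between the two, outside the margin; without the 0.3 kcal/mol of the rule the gap is 0.2 kcal/mol, the smaller of the two: here the 0.3 kcal/mol takes the estimate further off.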